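On seeing `O=c1o[cH:7][cH:1][cH:9][cH:3]1.Cl[CH:4]=[CH2:5]>>O=C1O[C@H:7]2[CH:1]=[CH:9][C@@H:3]1[CH2:5][C@@H:4]2Cl` the forecaster judged the ring a poor partner for the alkene. The step drawn here, read from left to right, is a Diels-Alder reaction of a 2-pyrone with an alkene. Partner A is `O=c1[cH:3][cH:9][cH:1][cH:7]o1`, which bears C1, C3, C7 and C9, and partner B is `[CH2:5]=[CH:4]Cl`, which bears C4 and C5.

What must change? The drawing settles that much. Two bonds form, C3-C5 and C7-C4. C5-C4 drops to a single bond, C3-C9 and C1-C7 drop to single bonds, and C9-C1 rises to a double bond. The chlorine sits on C4, C7 carries the ring oxygen, and C3 is joined to the carbonyl carbon.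

How high should the climb be? The forecaster reasoned that the lactone ring would have to surrender some delocalization once C7 and C3 pyramidalized. It thought the chlorine would activate partner B only weakly, since it should withdraw through the bond and donate back through its lone pairs. The forecaster judged both partners mediocre and expected a barrier above that of a plain diene with a plain alkene.

Should the two new bonds match? The forecaster expected them to be unequal. It reasoned that the chlorine on C4 would hold that carbon back and would stabilize positive character there. It mistakenly pictured C7 as the more electron-rich end of the ring's four carbons, when that end is in fact C3, and it thought the pairing of C7 with the chlorine-bearing C4 would be the reluctant one. The forecaster concluded that C3-C5 would be the shorter bond at the transition state and that C7-C4 would be the longer one.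

And the look of the saddle point? The forecaster reasoned that both lengths would mark a point midway between the two ends of the path, and it judged that the transition state would be central.

Now the calculation. What follows is electronic energy with zero-point energy at ωB97M-V/def2-TZVP on geometries from B3LYP-D3(BJ)/def2-SVP in the gas phase, with each barrier counted from the separated molecules, wherever nothing else is named. Between the two sides of the step stands a -26.6 kcal/mol reaction energy at ωB97M-V/def2-TZVP//B3LYP-D3(BJ)/def2-SVP in the gas phase, in electronic energy with zero-point energy, between the separate, relaxed molecules of the two sides.

Does the medium matter to the climb? At B3LYP-D3(BJ)/def2-SVP, in electronic energy, the SMD (solvation model based on density) continuum model of toluene in place of the gas phase moves the barrier, counted from the separated molecules, by 0.2 kcal/mol: the two values count as about the same. At B3LYP-D3(BJ)/def2-SVP, in electronic energy, the SMD (solvation model based on density) continuum model of acetonitrile in place of the gas phase moves the barrier, counted from the separated molecules, by 0.3 kcal/mol: the two values count as about the same.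

How high is the climb itself? With the saddle point and the minima on both sides kept as optimised at B3LYP-D3(BJ)/def2-SVP, the barrier in electronic energy with zero-point energy above the separated molecules in the gas phase comes to 18.6 kcal/mol at B3LYP-D3(BJ)/def2-SVP, 18.4 kcal/mol at B3LYP-D3(BJ)/6-31G(d), 18.6 kcal/mol at PBE0-D3(BJ)/def2-TZVP, 25.7 kcal/mol at ωB97X-D/def2-TZVP and 22.8 kcal/mol at ωB97M-V/def2-TZVP. The blind forecast of 31.0 kcal/mol for the barrier in electronic energy with zero-point energy above the separated molecules at ωB97M-V/def2-TZVP//B3LYP-D3(BJ)/def2-SVP in the gas phase proved 8.2 kcal/mol too high.

What does the new shape cost each molecule? The electronic distortion energy of partner B at B3LYP-D3(BJ)/def2-SVP in the gas phase, 12.2 kcal/mol, is smaller than that of partner A, 21.1 kcal/mol. Set against that stands an electronic interaction energy of -16.3 kcal/mol between the two distorted partners at the transition state at B3LYP-D3(BJ)/def2-SVP in the gas phase.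

Which pair of frontier orbitals lies closer? Partner A has the HOMO of partner A at -6.7 eV at B3LYP-D3(BJ)/def2-SVP and the LUMO of partner A at -1.9 eV at B3LYP-D3(BJ)/def2-SVP. Partner B has the HOMO of partner B at -7.1 eV at B3LYP-D3(BJ)/def2-SVP and the LUMO of partner B at -0.2 eV at B3LYP-D3(BJ)/def2-SVP. The gap from the HOMO of partner B to the LUMO of partner A at B3LYP-D3(BJ)/def2-SVP, 5.2 eV, is smaller than the gap from the HOMO of partner A to the LUMO of partner B at B3LYP-D3(BJ)/def2-SVP, 6.5 eV.

Now the bond from C3 to C5 at the saddle point. The optimised structure has a C3-C5 distance of 2.22 Å at the transition state. The forecast of 2.18 Å for C3-C5 proved 0.04 Å too short, which counts as a hit.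

The bond from C7 to C4 comes next. Here the calculation finds a C7-C4 distance of 2.18 Å. The forecast of 2.40 Å for C7-C4 proved 0.22 Å too long.

How far have the bonds come along the path? The charges are IAO charges and the bond orders are of Wiberg's kind, in the IAO basis, at B3LYP-D3(BJ)/def2-SVP. The finished bonds show a C3-C5 distance of 1.56 Å at the product end of the path and a C7-C4 distance of 1.55 Å. The new bonds carry a C3-C5 bond order of 0.38 at the transition state and a C7-C4 bond order of 0.38. Within the ring the computed structure has a C9-C1 bond order of 1.48, a C3-C9 bond order of 1.37 and a C1-C7 bond order of 1.35. On the side of partner B stands a C5-C4 bond order of 1.48. At the transition state, C3-C5 and C7-C4 are about equally far along. The path runs in one stage. The two forming bonds have made 39% of their change in bond order on average at the transition state. The blind forecast that the transition state would be central does not hold: the saddle point is early.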